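`C[N-:1][N+:3]#[C:7]C(F)(F)F.Fc1cc(F)cc([C:2]#[N:9])c1`

Take the two bonds that have to be made, C7-N9 and N1-C2, and find their atoms in the reaction as drawn: `C[N-:1][N+:3]#[C:7]C(F)(F)F.Fc1cc(F)cc([C:2]#[N:9])c1>>C[n:1]1[n:3][c:7](C(F)(F)F)[n:9][c:2]1-c1cc(F)cc(F)c1`. As drawn, from left to right, this step is a 1,3-dipolar cycloaddition of a nitrile imine to a nitrile.

What are you looking at on the left? The first molecule, `C[N-:1][N+:3]#[C:7]C(F)(F)F`, has a reacting chain of three atoms: N1, N3 and C7. N1 carries a methyl group and the formal negative charge, N3 carries the formal positive charge, and C7 carries a trifluoromethyl group. A single bond joins N1 to N3, and a triple bond joins N3 to C7. The partner, `[N:9]#[C:2]c1cc(F)cc(F)c1`, is a benzonitrile: C2 and N9 are the carbon and nitrogen of its cyano group, joined by a triple bond, and C2 is attached to a benzene ring with two fluorines, each meta to the cyano group.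

Where does each new bond go? C7-N9 forms between the carbon bearing the trifluoromethyl group and the cyano nitrogen. N1-C2 forms between the methylated nitrogen and the cyano carbon. And what has to be broken? As drawn, no pair of atoms comes apart; what goes are the two triple bonds, as C7-N3 and N9-C2 stand as ring bonds on the right.

What do you find on that side? The product, `C[n:1]1[n:3][c:7](C(F)(F)F)[n:9][c:2]1-c1cc(F)cc(F)c1`, is a triazole, a five-membered ring that runs N1, N3, C7, N9, C2 and back to N1. N1 bears the methyl group, C7 the trifluoromethyl group and C2 the difluorophenyl ring, and the product carries no formal charge.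

A reaction energy is the difference between the separate, relaxed molecules of the two sides; the comparison is of electronic energies in the gas phase; the geometries come from B3LYP-D3(BJ)/def2-SVP and stay the same at both levels. At B3LYP-D3(BJ)/def2-SVP this step's reaction energy is -87.6 kcal/mol; at ωB97M-V/def2-TZVP it is -89.4 kcal/mol: the reaction energy shifts by -1.8 kcal/mol. Within the class, over 63 counted steps, the shift has its median at -1.9 kcal/mol; -3.8 kcal/mol to -0.7 kcal/mol holds eight of ten; this step is among those counted and lies inside that span. With a further step of this class in hand, the estimate of the reaction energy at ωB97M-V/def2-TZVP is the value at B3LYP-D3(BJ)/def2-SVP less 1.9 kcal/mol, allowing 1.9 kcal/mol, that span's farthest reach from its median; such a margin covers the move from one level to the other and says nothing of the error left at the second. This step by the rule: -87.6 kcal/mol less 1.9 kcal/mol comes to -89.5 kcal/mol; the calculation at ωB97M-V/def2-TZVP has -89.4 kcal/mol; 0.1 kcal/mol apart, inside the margin.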